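Let us put the step on the board and read it from left to right: `[CH:4]#[N+:2][CH2-:7].COc1ccc(C[C:8]#[CH:5])cc1>>COc1ccc(C[C:8]2=[CH:5][CH2:7][N:2]=[CH:4]2)cc1`. On the left, C7 is a methylene end with the minus sign of the drawing, bonded to N2, which bears the plus sign. On the other side of N2 we find C4, a carbon with a single hydrogen, triple-bonded to N2. In the second molecule, C5 is the terminal alkyne carbon with its hydrogen. Its neighbour C8 carries a methylene group that leads to a benzene ring with a methoxy group in the para position.

As drawn, from left to right, this step is a 1,3-dipolar cycloaddition of a nitrile ylide to an alkyne.

Partner A is `[CH:4]#[N+:2][CH2-:7]`, which bears N2, C4 and C7, and partner B is `[CH:5]#[C:8]Cc1ccc(OC)cc1`, which bears C5 and C8.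

Two bonds form, C4-C8 and C7-C5. C8-C5, triple in the alkyne, is drawn double in the product, and so is N2-C4, triple in the nitrile ylide. The product as drawn holds a five-membered ring.

We will be tracking these bonds along the path, and one convention goes on the board now: bond orders are Wiberg bond orders in the IAO basis and charges are IAO charges, at B3LYP-D3(BJ)/def2-SVP.

The forecaster reasoned that C7 would hold the negative charge and the highest occupied orbital of partner A, but was probably mistaken about the orbital, which in a simple nitrile ylide is usually largest on the nitrile carbon, here C4. It reasoned that C7 should reach for C5 as the leading end. The forecaster expected C4-C8 to lag because it took the nitrile carbon for a weaker nucleophile (probably a mistake, as that carbon is usually the more nucleophilic end) and because the benzyl arm on C8 should slow that end. The forecaster concluded that C7-C5 should be the shorter bond and the one further along at the saddle point. The forecaster reasoned that a very reactive partner A and an unactivated partner B should set the height of the barrier.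

Now we go to the saddle point itself. The optimised structure has C4-C8 at 2.43 Å and C7-C5 at 2.47 Å at the transition state. The forecast of 2.45 Å for C4-C8 came out 0.02 Å too long, which counts as a hit. The forecast of 2.25 Å for C7-C5 came out 0.22 Å too short.

How far has each bond come? C4-C8 stands at 19% of its change in bond order, and C7-C5 stands at 21% of its change in bond order. Their balance comes to a synchronicity of 0.96 at the transition state. On the ordering of the two bonds, the blind forecast that C7-C5 would be further along than C4-C8 at the transition state does not hold: at the transition state, C7-C5 and C4-C8 are about equally far along. Along the path C7-C5 and C4-C8 change together, and along the path the bonds change in one stage. The saddle point is early.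

Which partner gives electrons at this point? Partner A has given up 0.09 e of charge at the transition state, and partner B has taken up 0.09 e of charge at the transition state.

Energies come next, and their convention goes on the board as well: barriers are counted from the separated molecules; unless something else is named they are given in electronic energy, in the gas phase, at PBE0-D3(BJ)/def2-TZVP//B3LYP-D3(BJ)/def2-SVP. What does it cost to bend each partner into shape? The electronic distortion energy of partner A at B3LYP-D3(BJ)/def2-SVP in the gas phase, 10.5 kcal/mol, is larger than that of partner B, 6.9 kcal/mol. Against that cost stands an electronic interaction energy of -11.4 kcal/mol between the two distorted partners at the transition state at B3LYP-D3(BJ)/def2-SVP in the gas phase.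

How high is the climb? The calculation arrives at a 6.1 kcal/mol barrier in electronic energy above the separated molecules at PBE0-D3(BJ)/def2-TZVP//B3LYP-D3(BJ)/def2-SVP in the gas phase. The blind forecast of 7.5 kcal/mol for the barrier in electronic energy above the separated molecules at PBE0-D3(BJ)/def2-TZVP//B3LYP-D3(BJ)/def2-SVP in the gas phase came out 1.4 kcal/mol too high, which counts as a hit.

Where does the step end? We land at a reaction energy of -99.4 kcal/mol in electronic energy between the separate, relaxed molecules of the two sides at PBE0-D3(BJ)/def2-TZVP//B3LYP-D3(BJ)/def2-SVP in the gas phase.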